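In `N[C:9](=O)[N:7](O)N[CH:5]=[O:4]` the nitrogen N7 carries three groups: a hydroxyl group, the carbamoyl carbon C9 with its amino group and its carbonyl oxygen, and a second nitrogen that bears a hydrogen. That second nitrogen is bonded to the formyl carbon C5, whose carbonyl oxygen is O4.

Which bonds must change to reach `N[C:9](=O)[O:4][C@@H:5]1N[N:7]1O`? N7-C5 forms, and with the nitrogen that already links these two atoms a three-membered ring closes. C9-O4 forms as well, so the carbamoyl group ends up on oxygen. N7-C9 breaks. C5-O4 drops to a single bond.

How are these changes arranged at the top of the path? The reacting atoms N7, C9, O4 and C5 form a ring of four atoms at the saddle point. The saddle point and the minima on both sides were optimised at B3LYP-D3(BJ)/def2-SVP.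

How high is the climb from the open chain to this saddle point, and where does the product end lie? One convention comes ahead of the energies: unless something else is named, an energy here is an electronic energy at B3LYP-D3(BJ)/def2-SVP in the gas phase, and a barrier is counted from the minimum at the reactant end of the path. For the climb the calculation finds a barrier in electronic energy above the minimum at the reactant end of the path at B3LYP-D3(BJ)/def2-SVP in the gas phase that comes to 74.3 kcal/mol. The product end of the path is described by a reaction energy of 29.9 kcal/mol in electronic energy between the minima at the two ends of the path at B3LYP-D3(BJ)/def2-SVP in the gas phase.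

What does the next level give, as a single point on the same optimised structures? The computed result is a barrier in electronic energy above the minimum at the reactant end of the path at B3LYP/def2-SVP//B3LYP-D3(BJ)/def2-SVP in the gas phase that comes to 74.7 kcal/mol. Set against the geometry's own level, in electronic energy in the gas phase, the change from B3LYP-D3(BJ)/def2-SVP to B3LYP/def2-SVP//B3LYP-D3(BJ)/def2-SVP moves the barrier, counted from the minimum at the reactant end of the path, by 0.3 kcal/mol, which counts as about the same. Between the two ends this level has a reaction energy of 28.2 kcal/mol in electronic energy between the minima at the two ends of the path at B3LYP/def2-SVP//B3LYP-D3(BJ)/def2-SVP in the gas phase.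

What does the remaining level give? Here the single points yield a barrier in electronic energy above the minimum at the reactant end of the path at ωB97M-V/def2-TZVP//B3LYP-D3(BJ)/def2-SVP in the gas phase that comes to 70.4 kcal/mol. The two ends are separated by a reaction energy of 23.6 kcal/mol in electronic energy between the minima at the two ends of the path at ωB97M-V/def2-TZVP//B3LYP-D3(BJ)/def2-SVP in the gas phase. As for the shift, in electronic energy in the gas phase, the change from B3LYP-D3(BJ)/def2-SVP to ωB97M-V/def2-TZVP//B3LYP-D3(BJ)/def2-SVP lowers the barrier, counted from the minimum at the reactant end of the path, by 4.0 kcal/mol.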